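`C[CH:9]=[C:1]=O.FC(F)(F)C=[C:2]=[O:6]`

A methyl group sits on C9 and a trifluoromethyl group on the carbon next to C2 in `C[CH:9]=[C:1]=O.FC(F)(F)C=[C:2]=[O:6]>>C[C@@H:9]1[C:1](=O)[O:6]/[C:2]1=C\C(F)(F)F`. C9 carries one hydrogen beside its methyl group. C1 and C2 each stand between a carbon and an oxygen, with a double bond to both. As drawn, from left to right, this step is a [2+2] cycloaddition of two ketenes to a 4-alkylidene beta-lactone (the diketene type).

Two bonds form: C9-C2 and C1-O6 are the new bonds. C9-C1 and C2-O6 each drop to a single bond. In the product, C9, C1, O6 and C2 make up a ring of four atoms. C1 keeps its carbonyl oxygen, and C2 keeps a double bond outside the ring, to the carbon that bears the trifluoromethyl group.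

The saddle point of this step and the minima on both sides were optimised at B3LYP-D3(BJ)/def2-SVP. Every other level named below is a single point on those geometries. Two questions are open: how far does the barrier differ from level to level, and what reaction energy does each level give? What follows is electronic energy at B3LYP-D3(BJ)/def2-SVP in the gas phase wherever nothing else is named, with each barrier counted from the separated molecules.

Begin with a change of basis set alone: what does B3LYP-D3(BJ)/6-31G(d) do to the barrier? Going from B3LYP-D3(BJ)/def2-SVP to B3LYP-D3(BJ)/6-31G(d)//B3LYP-D3(BJ)/def2-SVP, in electronic energy in the gas phase, lowers the barrier, counted from the separated molecules, by 1.1 kcal/mol.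

And B3LYP/6-31G(d), the same basis set with the dispersion term left out? Going from B3LYP-D3(BJ)/def2-SVP to B3LYP/6-31G(d)//B3LYP-D3(BJ)/def2-SVP, in electronic energy in the gas phase, raises the barrier, counted from the separated molecules, by 4.0 kcal/mol.

Back on the basis set of the optimisation, what is the dispersion term worth? At B3LYP-D3(BJ)/def2-SVP, in electronic energy, the D3(BJ) dispersion term lowers the barrier, counted from the separated molecules, by 5.1 kcal/mol.

One single point remains, and it keeps that basis set as well. What does it do to the barrier? Going from B3LYP-D3(BJ)/def2-SVP to PBE0-D3(BJ)/def2-SVP//B3LYP-D3(BJ)/def2-SVP, in electronic energy in the gas phase, lowers the barrier, counted from the separated molecules, by 3.1 kcal/mol.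

With the shifts settled, the barriers themselves come next, in the same order. The reference point for every shift above is a barrier of 14.1 kcal/mol in electronic energy above the separated molecules at B3LYP-D3(BJ)/def2-SVP in the gas phase. Next in the order comes a barrier of 13.0 kcal/mol in electronic energy above the separated molecules at B3LYP-D3(BJ)/6-31G(d)//B3LYP-D3(BJ)/def2-SVP in the gas phase. The calculation then returns a barrier of 18.1 kcal/mol in electronic energy above the separated molecules at B3LYP/6-31G(d)//B3LYP-D3(BJ)/def2-SVP in the gas phase. Beside it stands a barrier of 19.2 kcal/mol in electronic energy above the separated molecules at B3LYP/def2-SVP//B3LYP-D3(BJ)/def2-SVP in the gas phase. The last of the five is a barrier of 11.0 kcal/mol in electronic energy above the separated molecules at PBE0-D3(BJ)/def2-SVP//B3LYP-D3(BJ)/def2-SVP in the gas phase.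

Now the other end of the step: the product with its ring of four atoms, set against the two ketenes, in the same order of levels. The reference here is a reaction energy in electronic energy between the separate, relaxed molecules of the two sides at B3LYP-D3(BJ)/def2-SVP in the gas phase that comes to -29.3 kcal/mol. Next comes a reaction energy in electronic energy between the separate, relaxed molecules of the two sides at B3LYP-D3(BJ)/6-31G(d)//B3LYP-D3(BJ)/def2-SVP in the gas phase that comes to -31.0 kcal/mol. The third value is a reaction energy in electronic energy between the separate, relaxed molecules of the two sides at B3LYP/6-31G(d)//B3LYP-D3(BJ)/def2-SVP in the gas phase that comes to -27.1 kcal/mol. Beside it stands a reaction energy in electronic energy between the separate, relaxed molecules of the two sides at B3LYP/def2-SVP//B3LYP-D3(BJ)/def2-SVP in the gas phase that comes to -25.3 kcal/mol. The last of the five is a reaction energy in electronic energy between the separate, relaxed molecules of the two sides at PBE0-D3(BJ)/def2-SVP//B3LYP-D3(BJ)/def2-SVP in the gas phase that comes to -36.8 kcal/mol.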